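Notes to self, keep the labels straight. The reactant `COC[C:4]1=[C:1](C)[CH2:9][S:8](=O)(=O)[CH2:3]1` is a five-membered ring. S8 sits in the ring between two methylene carbons, C3 and C9, and carries two oxygens. Neither methylene has a substituent. The groups stand on the next atoms in: C4 bears the methoxymethyl group and C1 bears the methyl group, with the ring double bond between C4 and C1. C3 is therefore the methylene next to the methoxymethyl-bearing carbon, and C9 the one next to the methyl-bearing carbon.

The arrow gives the diene `[CH2:9]=[C:1](C)[C:4](=[CH2:3])COC` and sulfur dioxide, `O=[S:8]=O`. C9-S8 and C3-S8 both break. C9-C1 and C4-C3 rise to double bonds, and C1-C4 drops to a single bond.

What should happen, going by the structures alone? The forecaster pictured a single saddle point with no intermediate, and it concluded that the path would run in one stage. The forecaster reasoned that methyl and methoxymethyl differ only slightly in character, so the two carbon-sulfur bonds should stretch in near lockstep. The ether oxygen was thought to be too remote to play a direct part at the breaking bonds. The forecaster judged that the transition state would sit centrally, because the fragmentation should be only mildly uphill in electronic energy. The forecaster assumed that the alkyl-type groups on the inner carbons would lower the barrier a little relative to the bare ring.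

Conventions for these notes: energies are given in electronic energy at B3LYP-D3(BJ)/def2-SVP in the gas phase, unless something else is named, and a barrier is counted from the minimum at the reactant end of the path. Also, by bond order is meant the Wiberg bond order in the IAO basis.

Now along the path. The thing to watch is the pair of bonds to S8, starting at the reactant end of the stretch. 1% into the stretch of the path in which the bonds change, the electronic energy at B3LYP-D3(BJ)/def2-SVP in the gas phase stands at 6.8 kcal/mol above the minimum at the reactant end of the path; C9-S8 is 1.86 Å long (bond order 0.72), C3-S8 is 1.89 Å long (0.70).

Where does the transition state lie? The transition state lies at 51% of the stretch of the path in which the bonds change. On its position, the blind forecast that the transition state would be central holds: judged by how far the bond changes have come, the transition state is central.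

How high is that saddle point? The calculation gives a barrier of 21.9 kcal/mol in electronic energy above the minimum at the reactant end of the path at B3LYP-D3(BJ)/def2-SVP in the gas phase. Right beside it goes a barrier of 36.1 kcal/mol in electronic energy above the minimum at the reactant end of the path at ωB97M-V/def2-TZVP//B3LYP-D3(BJ)/def2-SVP in the gas phase. The blind forecast of 33.0 kcal/mol for the barrier in electronic energy above the minimum at the reactant end of the path at B3LYP-D3(BJ)/def2-SVP in the gas phase was 11.1 kcal/mol too high.

Next, do the two bonds to sulfur go together or one after the other? C9-S8 is half changed at 51% of the stretch of the path in which the bonds change, and C3-S8 is half changed at 43% of that stretch. The blind forecast that the two bonds would change together along the path has the numbers leaning against it: they put C3-S8 ahead, though not by enough on every measure for a firm call.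

Now on to the product end of the stretch, with the same pair of bonds in view. 99% into the stretch of the path in which the bonds change, the electronic energy at B3LYP-D3(BJ)/def2-SVP in the gas phase stands at 11.5 kcal/mol above the minimum at the reactant end of the path; C9-S8 is 2.74 Å long (bond order 0.09), C3-S8 is 2.88 Å long (0.05). And for the shape of the whole profile, the blind forecast that the path would run in one stage holds: the path has a single stage.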